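How high is the barrier of this step, and does that question have one answer?

Start with the drawing: `C[c:7]1[n:5][n:8][cH:11][n:10][n:4]1.[CH:6]#[CH:9]>>C[C@@:7]12[N:5]=[N:8][C@@H:11]([N:10]=[N:4]1)[CH:9]=[CH:6]2`. C7 carries the methyl group, and C11 carries a hydrogen. Each of these two ring carbons sits between two nitrogens: N4 and N5 flank C7, while N8 and N10 flank C11. The alkyne carbons C6 and C9 each carry a hydrogen. Two bonds form, C7-C6 and C11-C9. In the drawn product, N4-N10 and N5-N8 rise to double bonds, and C6-C9 stands as a double bond. The step drawn here, read from left to right, is a Diels-Alder reaction of an azine with an alkyne.

The forecaster reasoned that the nitrogen-rich ring would take electrons from the alkyne. It reasoned that the methyl group on C7 would slightly weaken that pull and raise the barrier. The forecaster judged the alkyne a reluctant partner with no donating group. The forecaster reasoned that two new carbon-carbon bonds would outweigh the reduced triple bond and a small loss of ring stabilisation. It thought the bridged adduct would give some of that gain back, and that the step should still release energy overall.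

Now for the energies. The setting, unless another is named: electronic energy, ωB97M-V/def2-TZVP//B3LYP-D3(BJ)/def2-SVP, the gas phase, with a barrier measured from the separated molecules. The calculation arrives at a barrier of 17.9 kcal/mol at ωB97M-V/def2-TZVP//B3LYP-D3(BJ)/def2-SVP in the gas phase, in electronic energy, above the separated molecules. The blind forecast of 23.0 kcal/mol for the barrier in electronic energy above the separated molecules at ωB97M-V/def2-TZVP//B3LYP-D3(BJ)/def2-SVP in the gas phase was 5.1 kcal/mol too high.

That answers the question for one starting point. The calculation also reports a barrier of 21.6 kcal/mol at ωB97M-V/def2-TZVP//B3LYP-D3(BJ)/def2-SVP in the gas phase, in electronic energy, above the complex of the two partners. Counted from the complex of the two partners the barrier in electronic energy at B3LYP-D3(BJ)/def2-SVP in the gas phase is 4.9 kcal/mol higher than counted from the separated molecules. One caution: in a basis of this size each partner borrows the other's basis functions once the two are close, which lowers the complex and the transition state by a few kcal/mol against the separated molecules (basis-set superposition).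

Now hold the structures fixed and change the method. Keeping the structures of the saddle point and of the minima on both sides as B3LYP-D3(BJ)/def2-SVP gave them, the barrier in electronic energy above the separated molecules in the gas phase is 14.2 kcal/mol at B3LYP-D3(BJ)/def2-SVP, 14.2 kcal/mol at M06-2X/6-31G(d), 12.6 kcal/mol at PBE0-D3(BJ)/def2-TZVP and 17.9 kcal/mol at ωB97M-V/def2-TZVP. Set against the level that supplied the geometries, in electronic energy in the gas phase, the change from B3LYP-D3(BJ)/def2-SVP to M06-2X/6-31G(d)//B3LYP-D3(BJ)/def2-SVP moves the barrier, counted from the separated molecules, by 0.0 kcal/mol: the two values count as about the same. Next, in electronic energy in the gas phase, the change from B3LYP-D3(BJ)/def2-SVP to PBE0-D3(BJ)/def2-TZVP//B3LYP-D3(BJ)/def2-SVP lowers the barrier, counted from the separated molecules, by 1.6 kcal/mol.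

Where does the step lead? The path ends with a -36.9 kcal/mol reaction energy at ωB97M-V/def2-TZVP//B3LYP-D3(BJ)/def2-SVP in the gas phase, in electronic energy, between the minima at the two ends of the path. The same path also shows a -36.8 kcal/mol reaction energy at B3LYP-D3(BJ)/def2-SVP in the gas phase, in electronic energy, between the minima at the two ends of the path. The two sides have a -40.6 kcal/mol reaction energy at ωB97M-V/def2-TZVP//B3LYP-D3(BJ)/def2-SVP in the gas phase, in electronic energy, between the separate, relaxed molecules of the two sides. The blind forecast of -33.0 kcal/mol for the reaction energy in electronic energy between the separate, relaxed molecules of the two sides at ωB97M-V/def2-TZVP//B3LYP-D3(BJ)/def2-SVP in the gas phase was 7.6 kcal/mol too high.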